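What happens, bond by bond, in the step `CC(C)[C:6]#[CH:1].C[B:8](Cl)[Cl:4]>>CC(C)/[C:6](=[CH:1]/[B:8](C)Cl)[Cl:4]`, and how high is its barrier?

The forecaster thought that boron would be the electrophilic end and would bond to the terminal carbon C1, while Cl4 would pass to the internal carbon C6. As drawn, from left to right, this step is a haloboration of an alkyne, boron and the halogen adding to one side over four centres. Partner A is `[CH:1]#[C:6]C(C)C`, which bears C1 and C6, and partner B is `C[B:8](Cl)[Cl:4]`, which bears Cl4 and B8. In the drawing, C1 carries one hydrogen and C6 carries the isopropyl group, while boron carries a methyl group and two chlorines. Two bonds form, C1-B8 and C6-Cl4, and one breaks, B8-Cl4. The triple bond between C1 and C6 is drawn as a double bond in the product.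

The forecaster reasoned that the step would release energy because a pi bond and a boron-chlorine bond would give way to two new single bonds. It assumed that boron would already lie close to C1 in the complex of the two partners. From these two points the forecaster concluded that the transition state would be central. The new bond to C1 should be partly made at that point, and B8-Cl4 should be substantially stretched. The forecaster reasoned that the methyl group would make boron a weaker electrophile than a fully chlorinated boron centre and would raise the barrier. It argued that boron would then have less need to hold its chlorine. It expected a facile step all the same, and it guessed a figure for the barrier above the complex.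

The answer starts with the geometry of the saddle point, taking the bonds one at a time. The path ends with C1-B8 at 1.55 Å at the product end of the path. The optimised saddle point has C1-B8 at 1.68 Å at the transition state. The forecast of 1.78 Å for C1-B8 came out 0.10 Å too long, which counts as a hit.

Now the bond to chlorine that must break. The path starts from B8-Cl4 at 1.77 Å at the reactant end of the path. The calculation then places B8-Cl4 at 1.98 Å at the transition state. The forecast of 2.15 Å for B8-Cl4 came out 0.17 Å too long. For the third bond, the saddle point has C6-Cl4 at 2.50 Å, against C6-Cl4 at 1.76 Å at the product end of the path.

How far has each bond come at the saddle point? Bond orders are Wiberg bond orders in the IAO basis and charges are IAO charges, at B3LYP-D3(BJ)/def2-SVP. The structure carries a C1-B8 bond order of 0.71 at the transition state, a C6-Cl4 bond order of 0.21 and a B8-Cl4 bond order of 0.76. The triple bond of the alkyne stands at a C1-C6 bond order of 2.15. Counted as progress, C1-B8 has made 65% of its change in bond order, C6-Cl4 has made 21% of its change in bond order and B8-Cl4 has made 37% of its change in bond order. The three forming and breaking bonds have made 41% of their change in bond order on average. The blind forecast that the transition state would be central holds: this is a central transition state. C1-B8 is further along than B8-Cl4 at the transition state.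

Next come the orbitals and the charge. On the frontier orbitals, the gap from the HOMO of partner B to the LUMO of partner A at B3LYP-D3(BJ)/def2-SVP, 9.5 eV, is larger than the gap from the HOMO of partner A to the LUMO of partner B at B3LYP-D3(BJ)/def2-SVP, 6.1 eV. Between the two molecules, partner A has given up 0.37 e of charge at the transition state, and partner B has taken up 0.37 e of charge at the transition state.

That leaves the energies of the step. The level is ωB97M-V/def2-TZVP//B3LYP-D3(BJ)/def2-SVP in the gas phase and the energies are given in electronic energy, unless something else is named; a barrier is counted from the complex of the two partners. For the bending of the two molecules, the electronic distortion energy of partner B at B3LYP-D3(BJ)/def2-SVP in the gas phase, 29.7 kcal/mol, is larger than that of partner A, 17.6 kcal/mol. Set against this cost is an electronic interaction energy of -38.5 kcal/mol between the two distorted partners at the transition state at B3LYP-D3(BJ)/def2-SVP in the gas phase. Between the two ends of the step, the calculation gives a reaction energy of -12.8 kcal/mol in electronic energy between the minima at the two ends of the path at ωB97M-V/def2-TZVP//B3LYP-D3(BJ)/def2-SVP in the gas phase.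

The last question is the height of the barrier. On the geometries optimised at B3LYP-D3(BJ)/def2-SVP, the saddle point's and those of the minima on both sides, the barrier in electronic energy above the complex of the two partners in the gas phase comes to 15.2 kcal/mol at B3LYP-D3(BJ)/def2-SVP, 19.0 kcal/mol at M06-2X/6-311+G(d,p), 12.8 kcal/mol at PBE0-D3(BJ)/def2-TZVP, 17.8 kcal/mol at ωB97X-D/6-311+G(d,p) and 17.0 kcal/mol at ωB97M-V/def2-TZVP. The blind forecast of 12.0 kcal/mol for the barrier in electronic energy above the complex of the two partners at ωB97M-V/def2-TZVP//B3LYP-D3(BJ)/def2-SVP in the gas phase came out 5.0 kcal/mol too low.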